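`COC[CH2:7][CH2:9][Se@@:5](C)=[O:1]`

The reacting atoms Se5, O1, H7, C7 and C9 form a ring of five atoms at the transition state of the step `COC[CH2:7][CH2:9][Se@@:5](C)=[O:1]>>COC[CH:7]=[CH2:9].C[Se:5][OH:1]`. As drawn, from left to right, this step is a selenoxide syn elimination. The left side is one molecule, the selenoxide `COC[CH2:7][CH2:9][Se@@:5](C)=[O:1]`, in which C9 is bound to Se5 and to C7, and H7 is bound to C7. Se5 also has a double bond to O1. A methyl group sits on Se5, which is drawn as a stereocentre, and a methoxymethyl group sits on C7. The right side is two molecules: the alkene `[CH2:9]=[CH:7]COC`, methyl allyl ether, which holds C7 and C9, and the selenenic acid `C[Se:5][OH:1]`, which holds Se5, O1 and H7. The H7-O1 bond is new on the product side. The bonds H7-C7 and C9-Se5 are gone. C7-C9 rises to a double bond, and Se5-O1 drops to a single bond. Both reaction energies are differences between the separate, relaxed molecules of the two sides, product side less reactant side; throughout this class one molecule becomes two; a single level serves throughout, B3LYP-D3(BJ)/def2-SVP in the gas phase, for geometries and harmonic frequencies too. This step's reaction energy: 5.2 kcal/mol in electronic energy, 2.2 kcal/mol with zero-point energy; the correction is -3.0 kcal/mol. Every vibration keeps some energy even at absolute zero, its zero-point energy; two molecules made from one have fewer vibrations together than the one had. Leaving the class aside and counting all 8,144 computed steps in which one molecule becomes two, none larger than 24 non-hydrogen atoms, the correction has a median of -3.8 kcal/mol, and four in five lie between -5.0 kcal/mol and -2.4 kcal/mol; where no class is known, take 3.8 kcal/mol off the electronic reaction energy and keep a margin of 1.4 kcal/mol. In this class by itself 106 steps are counted: a median correction of -2.3 kcal/mol, with four in five from -2.7 kcal/mol to -1.9 kcal/mol; the step told here stands under that range. The class's rule gives a further step's reaction energy with zero-point energy as its electronic reaction energy less 2.3 kcal/mol, give or take 0.4 kcal/mol, as far as that range reaches from the median; such a margin covers the correction alone and says nothing of how accurate either reaction energy is. Here the rule by the count of molecules yields 1.4 kcal/mol and the calculation 2.2 kcal/mol: a gap of 0.8 kcal/mol, inside that rule's margin of 1.4 kcal/mol. By the class's median, 5.2 kcal/mol less 2.3 kcal/mol, the estimate for this step is 2.9 kcal/mol: a gap of 0.7 kcal/mol to the computed 2.2 kcal/mol, outside the class's margin of 0.4 kcal/mol; on this step the class's rule is the closer of the two.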